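Take nothing on trust and read the drawing. In `C=[C:6](C)[C:8](=O)O` the carbon C8 carries a carbonyl oxygen and a hydroxyl group and is bonded to C6. C6 bears a methyl group and a methylene end. In `[CH3:3][NH:1][NH2:5]` the methyl carbon C3 sits on N1, and N1 bears the terminal amino nitrogen N5. The step as drawn is `C=[C:6](C)[C:8](=O)O.[CH3:3][NH:1][NH2:5]>>[NH:1]=[CH2:3].C=[CH:6]C.O=[C:8](O)[NH2:5]`. Two bonds form: H3-C6 and N5-C8. Three break: C3-H3, N1-N5 and C8-C6. C3-N1 rises to a double bond. The reacting atoms form a ring of six atoms at the transition state.

From these structures the forecaster mistook N5 for the only genuinely nucleophilic centre, though N1 is nucleophilic too, and saw attack on C8 as the natural trigger. The forecaster argued that C8-C6 should give way only once a tetrahedral carbon was forming at C8 and H3 was arriving at C6. It concluded that N5-C8 would run ahead of C8-C6. The forecaster reasoned that H3 would have to travel from C3 to the far carbon C6 while C8 was in transfer. It judged that such poorly aligned and heavily coupled changes would make a very costly saddle. The forecaster expected a late transition state because so much would have to be assembled before the fragmentation released. It also expected N1-N5 and C8-C6 to finish breaking in a distinct second phase behind the barrier, giving a path in two stages.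

Now the calculation. The level is B3LYP-D3(BJ)/def2-SVP in the gas phase and the energies are given in electronic energy, unless something else is named; a barrier is counted from the complex of the two partners. Charges are IAO charges and bond orders are Wiberg bond orders in the IAO basis.

How close do N5 and C8 stand on the climb? At 25% of the stretch of the path in which the bonds change the electronic energy at B3LYP-D3(BJ)/def2-SVP in the gas phase is 36.3 kcal/mol above the complex of the two partners, with H3-C6 at 2.04 Å (bond order 0.03), N5-C8 at 1.84 Å (0.42), C3-H3 at 1.09 Å (0.92), N1-N5 at 1.43 Å (1.01), C8-C6 at 1.53 Å (0.92).

At which point of the stretch is N5-C8 half changed? N5-C8 is half changed at 44% of the stretch of the path in which the bonds change. And C8-C6? C8-C6 is half changed at 71% of that stretch. The sequence of these two: the blind forecast that N5-C8 would change before C8-C6 along the path holds: along the path N5-C8 changes before C8-C6. The forecast that the path would run in two stages does not hold: the path runs in one stage.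

Where does the transition state lie? The transition state comes at 70% of the stretch of the path in which the bonds change. On its position, the blind forecast that the transition state would be late does not hold: judged by how far the bond changes have come at the transition state, 50% on average (under 40% early, over 60% late), the transition state is central; the per cent of the stretch says where it lies on the way, which is another measure. Which stands further on there, N1-N5 or H3-C6? N1-N5 is further along than H3-C6 at the transition state.

How high is the saddle? The calculation gives a 99.7 kcal/mol barrier in electronic energy above the complex of the two partners at ωB97M-V/def2-TZVP//B3LYP-D3(BJ)/def2-SVP in the gas phase. Beside it stands a 90.4 kcal/mol barrier in electronic energy above the complex of the two partners at B3LYP-D3(BJ)/def2-SVP in the gas phase. The blind forecast of 65.0 kcal/mol for the barrier in electronic energy above the complex of the two partners at B3LYP-D3(BJ)/def2-SVP in the gas phase came out 25.4 kcal/mol too low.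

Has H3 reached C6 at the tail of the stretch? At 98% of the stretch of the path in which the bonds change the electronic energy at B3LYP-D3(BJ)/def2-SVP in the gas phase is 31.5 kcal/mol above the complex of the two partners, with H3-C6 at 1.08 Å (bond order 0.86), N5-C8 at 1.37 Å (1.13), C3-H3 at 1.84 Å (0.05), N1-N5 at 2.24 Å (0.06), C8-C6 at 2.29 Å (0.05). The point at 98% of that stretch is not the path's end: its energy stands 54.5 kcal/mol above the minimum at the product end of the path. Then comes a reaction energy in electronic energy between the minima at the two ends of the path at B3LYP-D3(BJ)/def2-SVP in the gas phase that comes to -23.0 kcal/mol.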